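`CC[N+:8](=[CH2:1])[O-:9].C[C:7](CO)=[CH2:4]>>CC[N:8]1[CH2:1][CH2:4][C@:7](C)(CO)[O:9]1`

`CC[N+:8](=[CH2:1])[O-:9].CO[C:7](C)=[CH2:4]>>CC[N:8]1[CH2:1][CH2:4][C@@:7](C)(OC)[O:9]1`

One class holds both reactions shown: taken from left to right as drawn, either one is a 1,3-dipolar cycloaddition of a nitrone to an alkene.

One group on C7 is the single change between the two drawings: the hydroxymethyl member has a hydroxymethyl group there, the methoxy member a methoxy group. On the left-hand side of each stand two molecules, the same nitrone and an alkene. The nitrone carries an ethyl group on N8, with C1 double-bonded to N8, a positive charge on N8 and a negative charge on O9. The alkene has its double bond between the methylene end C4 and C7, and C7 also carries a methyl group. On the right-hand side of each stands one neutral molecule, a five-membered ring running N8, C1, C4, C7, O9. The bond changes read alike for both members. C1-C4 forms and O9-C7 forms. C1-N8 drops to a single bond, and C4-C7 drops to a single bond. The changed group sits on C7 on both sides, so it stands on an atom whose bonds change. In the methoxy member its oxygen is bonded straight to C7, and in the product C7 carries two oxygens, O9 and that one. In the hydroxymethyl member a methylene carbon stands between C7 and the group's oxygen.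

Lower means further towards the negative; at 1.0 kcal/mol or less apart, two reaction energies are too close to call; both reaction energies are defined alike: the difference between the separate, relaxed molecules of the two sides, with the left-hand side subtracted; the reaction energies compared are electronic ones, for the gas phase; reactants and products keep the structures optimised at B3LYP-D3(BJ)/def2-SVP, at whichever level their energy is computed.

The hydroxymethyl member's reaction energy at M06-2X/def2-TZVP amounts to -37.2 kcal/mol, the methoxy member's to -35.6 kcal/mol, so that the hydroxymethyl member lies 1.6 kcal/mol lower.

At ωB97M-V/def2-TZVP the hydroxymethyl member shows a reaction energy of -38.6 kcal/mol, the methoxy member one of -37.3 kcal/mol; the two differ by 1.3 kcal/mol, with the hydroxymethyl member the lower.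

On paper, the methoxy member's reaction forwards and the hydroxymethyl member's backwards add up to an exchange, whose energy is the methoxy member's reaction energy less the hydroxymethyl member's.

Putting ωB97M-V/def2-TZVP in place of M06-2X/def2-TZVP shifts the hydroxymethyl member's reaction energy by -1.4 kcal/mol and the methoxy member's by -1.7 kcal/mol; that takes the difference from +1.6 kcal/mol to +1.3 kcal/mol: a change of 0.3 kcal/mol.

For this class the count runs over 534 pairs, which draw on 643 reactions: one reaction energy shifts by 1.7 kcal/mol and a pair's difference by 0.3 kcal/mol (median sizes); in eight pairs out of ten the difference changes by 0.6 kcal/mol at most; a lower member is named at M06-2X/def2-TZVP in 381 pairs; at ωB97M-V/def2-TZVP that member stays lower in 357, gives way in none, and the call is too close in 24; this pair was itself counted for the class.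

For one more pair from the class, estimate the difference at ωB97M-V/def2-TZVP by the one at M06-2X/def2-TZVP; eight times out of ten the two lie within 0.6 kcal/mol; in 357 of the 381 ranked pairs the lower member stays the same; one reaction energy alone shifts by 1.7 kcal/mol in the median, at least double the 0.3 kcal/mol of a difference; agreement between the two settings is counted; the accuracy of either level is a separate matter.

In this pair the difference changes by 0.3 kcal/mol, within the rule's 0.6 kcal/mol; and the hydroxymethyl member keeps the lower reaction energy from M06-2X/def2-TZVP to ωB97M-V/def2-TZVP.

How often such an estimate holds was counted on some computed cases of the class; for further cases it may hold less often.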